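`c1cncc(C2CC[C:3](=[O+:4][O-:2])CC2)c1`

The bonds to watch are C3-O2 and C3-O4, in the step `c1cncc(C2CC[C:3](=[O+:4][O-:2])CC2)c1>>c1cncc(C2CC[C:3]3(CC2)[O:2][O:4]3)c1`. C3 starts out doubly bonded to O4, which carries a formal positive charge, and O2, bonded to O4 alone, carries a formal negative charge. C3-O2 forms. C3-O4 drops to a single bond. The drawn product has a new three-membered ring and no formal charges, and the pyridine ring on the six-membered carbon ring is drawn alike on both sides.

As drawn, from left to right, this step is a closure of a carbonyl oxide to a dioxirane.

Three questions arise from these structures. How high is the barrier for this step? How far does that number move when the level of theory changes while the geometries stay put? And where does the step lead?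

A barrier becomes a number once its terms are stated. The setting, unless another is named: electronic energy, ωB97M-V/def2-TZVP//B3LYP-D3(BJ)/def2-SVP, the gas phase, with a barrier measured from the reactant at its lowest located minimum. In these terms the calculation arrives at an 18.6 kcal/mol barrier above the reactant at its lowest located minimum, in electronic energy at ωB97M-V/def2-TZVP//B3LYP-D3(BJ)/def2-SVP in the gas phase. That is one correct figure for this saddle point, and others stand beside it.

The comparison now stays with numbers on one set of structures, and the variable is the level of theory. Keeping the structures of the saddle point and of the minima on both sides as B3LYP-D3(BJ)/def2-SVP gave them, the barrier in electronic energy above the reactant at its lowest located minimum in the gas phase is 21.4 kcal/mol at B3LYP-D3(BJ)/def2-SVP, 23.2 kcal/mol at PBE0-D3(BJ)/def2-SVP, 21.8 kcal/mol at PBE0-D3(BJ)/def2-TZVP and 18.6 kcal/mol at ωB97M-V/def2-TZVP. Two of these values can also be stated as shifts from the level that supplied the geometries. With B3LYP-D3(BJ)/def2-SVP as the reference, PBE0-D3(BJ)/def2-SVP//B3LYP-D3(BJ)/def2-SVP gives a barrier, counted from the reactant at its lowest located minimum, that is 1.8 kcal/mol higher, in electronic energy in the gas phase. The other shift belongs to the same functional with the other basis set. With B3LYP-D3(BJ)/def2-SVP as the reference, PBE0-D3(BJ)/def2-TZVP//B3LYP-D3(BJ)/def2-SVP moves the barrier, counted from the reactant at its lowest located minimum, by no more than 0.4 kcal/mol, in electronic energy in the gas phase: the two values count as about the same.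

The final question concerns the end of the path, the product `c1cncc(C2CCC3(CC2)OO3)c1`. The step has a -21.3 kcal/mol reaction energy between the minima at the two ends of the path, in electronic energy at B3LYP-D3(BJ)/def2-SVP in the gas phase. The path shows a -26.0 kcal/mol reaction energy between the minima at the two ends of the path, in electronic energy at ωB97M-V/def2-TZVP//B3LYP-D3(BJ)/def2-SVP in the gas phase.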